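`CC(=O)C[C:1]1([Cl:4])[N:6]=[N:7]1>>CC(=O)C[C:1][Cl:4].[N:6]#[N:7]`

`FC(F)(F)C[C:1]1([Cl:4])[N:6]=[N:7]1>>FC(F)(F)C[C:1][Cl:4].[N:6]#[N:7]`

One class holds both reactions shown: taken from left to right as drawn, either one is a loss of dinitrogen from a diazirine to a carbene.

Single change between the two: an acetyl group in the acetyl member, a trifluoromethyl group in the trifluoromethyl member. Left-hand side of each reaction: one molecule, a three-membered diazirine ring of C1, N6 and N7, with a double bond between N6 and N7; C1 carries Cl4 and a methylene carbon. Right-hand side: two molecules, the carbene, in which C1 is bonded to Cl4 and the methylene carbon alone, and dinitrogen, made of N6 and N7. For both members, C1-N6 and C1-N7 are gone, so the ring is open. N6-N7 rises to a triple bond, and that third bond is the one thing the right-hand side has that the left-hand side lacks. Where the changed group sits, on either side: on the methylene carbon, which stands between it and C1. So it is on no atom whose bonds change and next to none.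

One definition serves both members: right-hand side less left-hand side, taken between the separate, relaxed molecules of the two sides; at neither level is a structure relaxed again: reactants and products stand as optimised at B3LYP-D3(BJ)/def2-SVP; a difference of 1.0 kcal/mol or less is too close to call; above that, the lower reaction energy is the more negative or less positive one; the reaction energies compared are electronic ones, for the gas phase.

The reaction energies at B3LYP-D3(BJ)/def2-SVP are 13.7 kcal/mol (the acetyl member) and 15.6 kcal/mol (the trifluoromethyl member); the acetyl member's reaction energy is the lower of the two, by 1.9 kcal/mol.

At ωB97M-V/def2-TZVP the acetyl member shows a reaction energy of 7.5 kcal/mol, the trifluoromethyl member one of 9.2 kcal/mol; the difference comes to 1.7 kcal/mol, and the lower value belongs to the acetyl member.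

The difference, the trifluoromethyl member's reaction energy less the acetyl member's, is itself a reaction energy: that of a formal exchange, the trifluoromethyl member's reaction run forwards and the acetyl member's run backwards.

The shifts from B3LYP-D3(BJ)/def2-SVP to ωB97M-V/def2-TZVP are -6.2 kcal/mol (the acetyl member) and -6.4 kcal/mol (the trifluoromethyl member): the difference goes from +1.9 kcal/mol to +1.7 kcal/mol, a change of 0.2 kcal/mol.

Within the class (102 counted pairs from 78 reactions), signs aside, the median is 6.2 kcal/mol for a reaction energy's shift and 0.4 kcal/mol for a difference's change, and 0.9 kcal/mol bounds the change in eight pairs out of ten; a lower member is named at B3LYP-D3(BJ)/def2-SVP in 64 pairs; at ωB97M-V/def2-TZVP that member stays lower in 55, gives way in none, and the call is too close in 9; this pair is part of that count.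

For one more pair from the class, take the difference at ωB97M-V/def2-TZVP to be its value at B3LYP-D3(BJ)/def2-SVP: within 0.9 kcal/mol of that value eight times out of ten; the lower member stays the lower in 55 of 64 pairs that can be ranked; for a single reaction energy the median shift is 6.2 kcal/mol, two times the difference's 0.4 kcal/mol or more; agreement between the two settings is counted; the accuracy of either level is a separate matter.

Held against that rule, this pair's difference changes by 0.2 kcal/mol, within the rule's 0.9 kcal/mol; the acetyl member stays the lower member, at B3LYP-D3(BJ)/def2-SVP and at ωB97M-V/def2-TZVP.

How often such an estimate holds was counted on some computed cases of the class; for further cases it may hold less often.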